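`C1[O:5][C@H:8]1[C:7]#[CH:9]`

Where does H8 sit at the saddle point when the epoxide of `C#C[C@H]1CO1` opens to `[CH+]=C=[C-]CO`?

Labelled, the step is `C1[O:5][C@H:8]1[C:7]#[CH:9]>>C([OH:5])[C-:8]=[C:7]=[CH+:9]`. Reading the drawings: C8 is an epoxide ring carbon, bonded to O5, to H8, to the ring methylene carbon and to the alkyne carbon C7. In the product O5 stays on the methylene carbon and carries H8, while C8 is drawn with a negative formal charge and C9 with a positive one. Two bonds break, C8-H8 and C8-O5, and one bond, O5-H8, forms. The reacting atoms C8, O5 and H8 form a ring of three atoms at the transition state. Questions to keep open: how long are the three bonds there, which of the two bonds to H8 has changed further, and what does the alkyne next door do?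

The data set of Grambow, Pattanaik and Green gives the saddle point and the energies at B97-D3/def2-mSVP: electronic energies in the gas phase, each side as the set optimised it. Ours, at B3LYP-D3(BJ)/def2-SVP on the set's geometries, are the bond orders (Wiberg, IAO basis), the IAO charges and any energy named at that level. The set checked that the motion of the imaginary mode fits the bonds that change, and it reports no path followed down from the saddle point.

The optimised saddle point has 1.17 Å for O5-H8 and 1.40 Å for C8-H8 and 1.88 Å for C8-O5 at the transition state. For reference, the ring has C8-H8 at 1.09 Å in the reactant and C8-O5 at 1.45 Å. On the two bonds to H8: C8-H8 and O5-H8 are about equally far along at the transition state. In shares of change, O5-H8 has made 55% of its change in bond order at the transition state, and C8-H8 has made 59% of its change in bond order. For the ring bond, C8-O5 has made 42% of its change in bond order. Averaged, the three forming and breaking bonds have made 52% of their change in bond order on average, and this is a central transition state.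

What about the neighbouring carbon chain? The calculation finds a C7-C8 bond order of 1.28 at the transition state and a C9-C7 bond order of 2.65.

Does C8 pick up charge? The computed charges are 0.05 e on C8 in the reactant against -0.12 e on C8 at the transition state. H8 carries 0.15 e on H8 in the reactant and 0.30 e on H8 at the transition state.

Is the mode a hydrogen motion? The saddle point has a single imaginary frequency of 1375i cm-1.

Now the energies. The climb comes out as a 61.7 kcal/mol barrier above the reactant. The two sides compare with a reaction energy of 44.0 kcal/mol. The way back has a 17.7 kcal/mol reverse barrier above the product.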